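Two drawings go up on the board: `C[C:7](=O)[C@@H:8](N)[C@H:1](C)[O:2]O>>C/[CH:1]=[CH:8]/N.C[C:7](=O)[O:2]O` is our first reaction, and `O=[C:14]([C:10]#[CH:6])[C@H:9]1C[NH:4]1>>C1[N:4]=[CH:9]1.O=[C:14]=[C:10]=[CH2:6]` is our second reaction.

We start with the first reaction and walk along its chain. What goes in is a ketone with an open chain and no ring anywhere in it. The acetyl group, with its carbonyl carbon C7, sits on C8. C8 also carries an amino group and a hydrogen, and it is joined to C1. C1 in turn bears a methyl group, a hydrogen and a hydroperoxide group, and the inner oxygen of that group is O2.

Which bonds change? C8-C7 breaks, and the acetyl group leaves the chain. C7-O2 forms, and the acetyl group now stands on the peroxide oxygen, with O2 on C7 where C8 stood. C1-O2 breaks, and the peroxide oxygen leaves the chain as well. C1-C8 rises to a double bond. At the transition state the reacting atoms form a ring of four atoms: C7, C8, C1 and O2. The bond between the two oxygens is untouched, and O2 keeps its hydroxyl partner all the way through. At the end we have a peroxy acid, and beside it an amino alkene with its methyl and amino groups drawn trans across the double bond. Every hydrogen stays where it is drawn: on the methyl groups, on C8 and C1, on the amino nitrogen and at the hydroxyl end of the peroxide.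

Each barrier is counted from the minimum at the reactant end of the path; all stand at ωB97M-V/def2-TZVP on geometries from B3LYP-D3(BJ)/def2-SVP in the gas phase. Zero-point and thermal terms come from a frequency calculation at B3LYP-D3(BJ)/def2-SVP, at 298.15 K. From electronic energy to free energy, the first reaction's barrier in kcal/mol reads 56.2 (electronic energy), 53.5 (zero-point energy added), 53.6 (enthalpy), 53.9 (free energy, harmonic, 1 atm), 53.7 (free energy, low modes after Grimme, 1 M).

The second drawing opens with a ring. The molecule is again a ketone, now with carbonyl carbon C14. On one side C14 carries C10, the inner carbon of a terminal alkyne whose outer carbon is C6. On the other side it carries C9, a ring carbon of an aziridine. The three-membered ring holds C9, a methylene carbon and N4, and N4 bears H4.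

Where does H4 go? N4-H4 breaks and C6-H4 forms: the hydrogen crosses from the ring nitrogen to the outer end of the alkyne. C14-C9 breaks, and the ring parts from the carbonyl carbon. C9-N4 rises to a double bond, and the ring of three stays closed, now as an azirine. C14-C10 rises to a double bond. C10-C6, a triple bond at the start, is a double bond at the end. At the transition state the reacting atoms form a ring of six atoms: H4, N4, C9, C14, C10 and C6. Beside the azirine stands an unbroken run of three double bonds, from the oxygen through C14 and C10 to C6, and C6 now carries the former H4 next to the hydrogen it had from the start. The hydrogens on C9 and on the methylene carbon stay where they are drawn.

The barrier of the second reaction, kind by kind, in kcal/mol: 58.1 (electronic energy), 53.9 (with zero-point energy), 53.6 (enthalpy), 54.4 (free energy, harmonic, 1 atm), 54.3 (free energy, low modes after Grimme, 1 M). Moving the standard state from 1 atm to 1 M leaves both free-energy barriers as they are: in each reaction one species goes in and one saddle point comes out. What is left of the last step once the standard state is set aside, -0.2 in the first reaction and -0.1 kcal/mol in the second, is the low modes' treatment after Grimme.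

Now we go back to the drawings and read across them. Each reaction opens with a ketone. In each, a carbonyl carbon parts from a neighbouring carbon that carries nitrogen. In each, that neighbouring carbon ends in a double bond: to a carbon of the chain in the first reaction, to the ring nitrogen in the second. The two part ways in what crosses the ring of reacting atoms: a peroxide oxygen in the first reaction, a hydrogen in the second. The carbonyl carbon of the first reaction receives a new partner on oxygen, while that of the second gains a double bond to its alkyne neighbour. The starting molecules look unlike each other too, an open chain with a peroxide on one side, a small ring with an alkyne on the other.

With the hydroperoxide chain and the aziridine side by side, we note that one or more of the bonds that form or break in the second reaction end at a hydrogen atom, in the first reaction none does; both start from one molecule and end as more than one; the two are paired because their electronic barriers lie within 5.0 kcal/mol, their heavy atoms within three, they share no molecule and are not of one class. The second reaction's barrier is the higher by 1.9 kcal/mol in electronic energy; in free energy (low modes after Grimme, 1 M) no more than 1.0 kcal/mol lies between the two. Step by step, the first reaction's barrier less the second's changes by +1.5 with zero-point energy, by +0.4 on the way to enthalpy, by -0.5 on the way to free energy and by -0.1 kcal/mol in the last step: together +1.3 kcal/mol, from -1.9 kcal/mol in electronic energy to -0.6 kcal/mol in free energy (low modes after Grimme, 1 M); a plus raises the first reaction's barrier against the second's. The largest of the four parts is that of zero-point energy; that step leads in 81 of every 100 pairs of this kind (a hydrogen at the changing bonds in one reaction alone; both from one molecule to more than one) chosen as this one is, computed alike, in which one step leads at all. Adding zero-point energy moves the second reaction's barrier by -4.2 and the first reaction's by -2.7 kcal/mol: the second reaction's step is the lower.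

In the second reaction as drawn, N4-H4 sits on the ring nitrogen of the aziridine, and the ring's C9 carries the carbonyl carbon C14.

The drawings show eleven bonds to hydrogen at the start of the first reaction and five at the start of the second. Above 2,500 cm-1 the first reaction has eleven modes in the reactant and eleven at the saddle point, the second five and four; in both the first count equals the number of bonds to hydrogen atoms; N4-H4, the one bond to hydrogen that breaks in the second reaction, stands beside one such mode that is missing at its saddle point; the first reaction has no bond to hydrogen that breaks and keeps every such mode. Of the two zero-point steps the modes above 2,500 cm-1 give -0.1 in the first reaction and -5.4 kcal/mol in the second, the lower in the second reaction; all other modes together give -2.6 in the first and +1.2 kcal/mol in the second. In this pair, as in 82 of 100 of its kind, the lower zero-point step is that of the reaction with a hydrogen among the atoms whose bonds form or break; here every pair of the kind is counted, whichever step leads, and only the two zero-point steps are compared. Stretches of bonds to hydrogen make up the modes above 2,500 cm-1; the second reaction's saddle point has one such stretch fewer than the reactant, that of the bond to hydrogen that breaks, and that stretch's zero-point energy comes off the barrier; the modes above 2,500 cm-1 put 5.3 kcal/mol between the two zero-point steps, and all other modes together close 3.8 kcal/mol of that gap again.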